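`COC[C:2]1([C:6](=O)[N:3]=[N+:4]=[N-:7])CC1`

What does swapping one group on C2 do to the barrier of this rearrangement, and to the transition state behind it? Start with the methoxymethyl member: `COC[C:2]1([C:6](=O)[N:3]=[N+:4]=[N-:7])CC1>>COC[C:2]1([N:3]=[C:6]=O)CC1.[N:4]#[N:7]`. Beside it stands the 3-furyl member: `O=[C:6]([N:3]=[N+:4]=[N-:7])[C:2]1(c2ccoc2)CC1>>[N:7]#[N:4].O=[C:6]=[N:3][C:2]1(c2ccoc2)CC1`.

Read the atoms off the drawings. C2 is a carbon of a three-membered ring, and it carries the carbonyl carbon C6, which holds the azide chain N3, N4, N7. In the step, C2-N3 forms, C2-C6 breaks and N3-N4 breaks. N4 and N7 leave as dinitrogen, and C6 ends up in the isocyanate group on N3.

What has been changed? In one member C2 carries a methoxymethyl group, in the other a 3-furyl group. Where does that group sit? Directly on C2, an atom that gains one bond and loses another in this step. That leaves you with three questions. Does the barrier change at all? What happens at the transition state? Where does the step end?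

Take the barrier. Energies are given in electronic energy at ωB97M-V/def2-TZVP//B3LYP-D3(BJ)/def2-SVP in the gas phase, unless something else is named, and a barrier is counted from the reactant at its lowest located minimum. For this pair, going from the methoxymethyl member to the 3-furyl member lowers the barrier in electronic energy above the reactant at its lowest located minimum at ωB97M-V/def2-TZVP//B3LYP-D3(BJ)/def2-SVP in the gas phase by 1.4 kcal/mol, from 32.3 kcal/mol to 30.9 kcal/mol.

Now the transition states, one member beside the other. Bond orders are Wiberg bond orders in the IAO basis and charges are IAO charges, at B3LYP-D3(BJ)/def2-SVP. The group sits on C2, and the bond to ask about next is the new one, C2-N3. How does it stand against N3-N4 in the methoxymethyl member? At the transition state of the methoxymethyl member, N3-N4 is further along than C2-N3. And in the 3-furyl member? At the transition state of the 3-furyl member, C2-N3 is less advanced than N3-N4. Then comes the other bond at C2, the one that breaks. How does C2-C6 stand against N3-N4? N3-N4 is further along than C2-C6 at the transition state of the methoxymethyl member, and at the transition state of the 3-furyl member, N3-N4 is further along than C2-C6.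

Where on the path do these saddle points lie? The transition state is early in both members. What about overall progress, the charges on the reacting atoms and how evenly the bonds change? The two members are about the same in the mean share of their change in bond order that the three forming and breaking bonds have made, the charge on C2, the charge on C6, the charge on N3, the charge on N4 and the synchronicity, all at the transition state.

Where does the step end? Each member gives dinitrogen and an isocyanate on the ring. For these two products, the reaction energy in electronic energy between the separate, relaxed molecules of the two sides at ωB97M-V/def2-TZVP//B3LYP-D3(BJ)/def2-SVP in the gas phase for the methoxymethyl member, -51.2 kcal/mol, and that for the 3-furyl member, -50.2 kcal/mol, are about the same.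

And how does the pair look at the level used for the geometries? The barrier in electronic energy above the reactant at its lowest located minimum at B3LYP-D3(BJ)/def2-SVP in the gas phase for the methoxymethyl member, 41.2 kcal/mol, is higher than that for the 3-furyl member, 38.6 kcal/mol.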